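Let us put the whole step on the board: `Cc1ccc(/[N:9]=[C:3](\C)[CH-:6][N+:1]#[C:5]C)cc1>>Cc1ccc(-[n:9]2[c:5](C)[n:1][cH:6][c:3]2C)cc1`. The bond that has to be made is C5-N9, between the nitrogen that carries the aryl ring and the carbon that carries a methyl group. No bond is drawn as broken. Three bonds change their character in the drawing instead. C5-N1 starts as a triple bond, and on the right both of its atoms are members of the ring. C3-N9 drops to a single bond. C6-C3 gains double-bond character. On the left we see a formal plus on N1 and a formal minus on C6, and on the right those formal charges are gone. The product carries a five-membered ring.

The step drawn here, read from left to right, is a ring closure of a C-imidoyl nitrile ylide to an imidazole.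

Two questions go on the board now. How high is the barrier of this closure? And if we keep to the one saddle point, what different numbers can we quote for it? We need a convention in place before we quote anything: what follows is electronic energy at ωB97M-V/def2-TZVP on geometries from B3LYP-D3(BJ)/def2-SVP in the gas phase wherever nothing else is named, with each barrier counted from the minimum at the reactant end of the path. For the closure at C5-N9, the calculation arrives at a barrier of 1.0 kcal/mol in electronic energy above the minimum at the reactant end of the path at ωB97M-V/def2-TZVP//B3LYP-D3(BJ)/def2-SVP in the gas phase.

That is one number for this saddle point. Now we leave every geometry where it stands and change only the method that prices it. The barrier in electronic energy above the minimum at the reactant end of the path in the gas phase, always with the saddle point and the minima on both sides as optimised at B3LYP-D3(BJ)/def2-SVP, comes to 1.4 kcal/mol at B3LYP-D3(BJ)/def2-SVP, 1.3 kcal/mol at PBE0-D3(BJ)/def2-SVP, 1.6 kcal/mol at PBE0-D3(BJ)/def2-TZVP and 1.0 kcal/mol at ωB97M-V/def2-TZVP. We can also lay these numbers beside the level that supplied the geometries. We begin with a change of functional on the same basis set: going from B3LYP-D3(BJ)/def2-SVP to PBE0-D3(BJ)/def2-SVP//B3LYP-D3(BJ)/def2-SVP, in electronic energy in the gas phase, moves the barrier, counted from the minimum at the reactant end of the path, by 0.0 kcal/mol, which counts as about the same. The other comparison changes the basis set as well: going from B3LYP-D3(BJ)/def2-SVP to PBE0-D3(BJ)/def2-TZVP//B3LYP-D3(BJ)/def2-SVP, in electronic energy in the gas phase, moves the barrier, counted from the minimum at the reactant end of the path, by 0.3 kcal/mol, which counts as about the same.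

Where does the step lead, once the ring has closed? The step has a reaction energy in electronic energy between the minima at the two ends of the path at B3LYP-D3(BJ)/def2-SVP in the gas phase that comes to -57.6 kcal/mol. The step has a reaction energy in electronic energy between the minima at the two ends of the path at ωB97M-V/def2-TZVP//B3LYP-D3(BJ)/def2-SVP in the gas phase that comes to -64.9 kcal/mol.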